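`c1([c:7]([C:4]#N)[c:1](-[c:5]2[cH:10]ccc[c:6]2[F:9])[cH:3]cc1)NC(c1sc2c(CCNC2)n1)=O`

Start with the rings and how they are joined. You have a benzene ring carrying a cyano group and an amide nitrogen, and a single bond, C1-C5, ties it to a second benzene ring carrying a fluorine. Follow the amide along and you reach its carbonyl carbon, which sits on a thiazole, and that thiazole shares an edge with a saturated ring holding a secondary amine. Here is the whole molecule: `c1([c:7]([C:4]#N)[c:1](-[c:5]2[cH:10]ccc[c:6]2[F:9])[cH:3]cc1)NC(c1sc2c(CCNC2)n1)=O`. The source of both geometries and energies is a neural network potential, OrbMol v2. Of all those joints, only C1-C5 concerns you today, and start and end are drawn alike, with every bond kept in place. What kind of motion is this? The motion is a biaryl-type turn through the plane. Now put your finger on C1, then on C5, and read the ring neighbours of each. Who sits beside the axis? Of the four atoms beside the axis, C6 bears a fluorine, C10 bears a hydrogen, C7 bears a cyano group and C3 bears a hydrogen. Notice that the amide nitrogen stands one step beyond C7, on the ring atom away from the axis. Which atoms come face to face when the rings lie flat? In the flat form C7 lines up with C10, and C3 with C6. The drawing leaves three things open for you: how far the rings turn, how tight the edges get, and what the trip costs. How far do they turn? The twist of one ring against the other goes from about 55° in the starting form to 0° at the top of the barrier and to about 55° in the final form. The torsion angle C7-C1-C5-C6 is 180° at the top of the barrier. What happens to the joint itself along the way? C1-C5 is 1.48 Å in the starting form, 1.50 Å at the top of the barrier and 1.48 Å in the final form. The angle C3-C1-C5 goes from 121° in the starting form to 120° at the top of the barrier and to 121° in the final form. And the edges, how tight do they get? At the top of the barrier, where C7 meets C10, C4···H10 is down to 2.09 Å. On the edge where C3 faces C6, the closest contact at the top of the barrier is H3···F9 at 1.94 Å. Before you read any cost, take note of where the figures come from. The potential approximates ωB97M-V with def2-TZVPD. What, then, does the trip cost? Numbers mean gas-phase electronic energy, measured from the starting minimum. The climb from there takes a barrier of 8.8 kcal/mol. The path was followed from a single initial conformer. And where does the trip leave you? The end minus the start comes to 0.0 kcal/mol, and the two count as level. Did your walk cover every way through the plane? A second flat form, C7 beside C6, was left out.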